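`C[C@H:1]1[N:2]=[N:8][CH2:9][CH:6]=[C:7]1C(=O)C(F)(F)F>>C/[CH:1]=[C:7](/C(=O)C(F)(F)F)[CH:6]=[CH2:9].[N:2]#[N:8]`

`C[C@@H:1]1[N:2]=[N:8][CH2:9][CH:6]=[C:7]1Br>>C/[CH:1]=[C:7](/Br)[CH:6]=[CH2:9].[N:2]#[N:8]`

Each of the two reactions drawn here, read from left to right, is a retro-Diels-Alder loss of dinitrogen from a 3,6-dihydropyridazine to a diene.

The single change in constitution between the two structures stands on C7: the trifluoroacetyl member carries a trifluoroacetyl group there, the bromo member a bromine atom. The rest of the two reactants is drawn alike, except for the opposite configuration at C1, which does not affect the barriers. Each is a six-membered ring of C1, N2, N8, C9, C6 and C7, with a double bond between N2 and N8 and another between C6 and C7. C1 bears a methyl group and a hydrogen, C9 is a methylene carbon, and C6 bears one hydrogen. In both reactions C1-N2 and C9-N8 break; no new bond joins atoms that were apart. In the same step C1-C7 rises to a double bond, C6-C9 rises to a double bond, and C7-C6 drops to a single bond, while N8-N2 becomes the triple bond of dinitrogen. Neither breaking bond reaches C7: the varied group sits on the atom next to C1, and C7 is shared by C1-C7 and C7-C6. The products are dinitrogen and an open-chain diene whose carbons run C9, C6, C7, C1, with the methyl group on C1 and the varied group on C7.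

Gaps of 1.0 kcal/mol or less are left uncalled; for either member a barrier is the height above the reactant at its lowest located minimum; the energies in both media rest on the geometries optimised in the gas phase; the numbers compared are electronic energies at B3LYP-D3(BJ)/def2-SVP.

For the trifluoroacetyl member the barrier in the gas phase is 10.7 kcal/mol, for the bromo member it is 13.1 kcal/mol; the trifluoroacetyl member's is the lower by 2.4 kcal/mol.

In a conductor-like polarizable continuum model of toluene, the trifluoroacetyl member has a barrier of 11.8 kcal/mol and the bromo member one of 14.1 kcal/mol; the trifluoroacetyl member's is the lower by 2.3 kcal/mol.

The barriers move by +1.1 kcal/mol for the trifluoroacetyl member and by +1.0 kcal/mol for the bromo member between the gas phase and the conductor-like model of toluene; the bromo member's barrier less the trifluoroacetyl member's makes a gap of +2.4 kcal/mol before the change and of +2.3 kcal/mol after, a move of 0.1 kcal/mol.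

For the 315 pairs counted in this class, which 253 reactions make up, by size, the median move is 1.1 kcal/mol for a barrier and 0.2 kcal/mol for a gap, and eight gaps of ten move by 0.4 kcal/mol or less; 144 of the pairs have a gap that is called in the gas phase: in the conductor-like model of toluene the order is kept in 127 of these, turned round in none and too close to call in 17; this pair is one of those counted.

Where a further pair of the class comes in, take the gap in the gas phase as the estimate of the gap in the conductor-like model of toluene, usually to within 0.4 kcal/mol; against a gap's 0.2 kcal/mol, a barrier's own median move is 1.1 kcal/mol: twice as much or more; what is counted is how the change of medium carries through a pair, not the error of the continuum model.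

Worked on this pair: a move of 0.1 kcal/mol, within the 0.4 kcal/mol that eight of ten keep; the pair's order holds: the trifluoroacetyl member has the lower barrier in the gas phase and in the conductor-like model of toluene.

How often such an estimate holds was counted on some computed cases of the class; for further cases it may hold less often.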